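`CO[C:7]1=[C:8]([Si](C)(C)C)[CH2:5][C:6](=O)[O:4][CH2:9]1`

The trimethylsilyl group sits on C8 and the methoxy group on C7, and these two carbons are the ends of the one carbon-carbon double bond in the ring of `CO[C:7]1=[C:8]([Si](C)(C)C)[CH2:5][C:6](=O)[O:4][CH2:9]1`. Next to C8 stands the methylene carbon C5, which is bonded to the carbonyl carbon C6. Next to C7 stands the methylene carbon C9, which is bonded to the ring oxygen O4. O4 is bonded to C6, so the ring closes there, and C6 and O4 belong to a cyclic ester group. Counting round the ring gives six atoms: C7, C8, C5, C6, O4 and C9.

The reaction as drawn is `CO[C:7]1=[C:8]([Si](C)(C)C)[CH2:5][C:6](=O)[O:4][CH2:9]1>>CO[C:7]([C:8]([Si](C)(C)C)=[CH2:5])=[CH2:9].O=[C:6]=[O:4]`. On the right stand two molecules: `[CH2:9]=[C:7](OC)[C:8](=[CH2:5])[Si](C)(C)C`, a diene that carries the methoxy group and the trimethylsilyl group on its two inner carbons, and `O=[C:6]=[O:4]`, carbon dioxide. A comparison of the two sides gives the bond changes. C6 departs from the ring with both its oxygens, so C5-C6 and C9-O4 break. These two breaks leave C5 and C9 as the methylene ends of the diene, and each of them keeps both its hydrogens. C5-C8 rises to a double bond, and C7-C9 rises to a double bond. C8-C7 drops to a single bond and links the two inner carbons of the diene. O4-C6 rises to a double bond, which gives carbon dioxide its second carbon-oxygen double bond. Each of the six ring bonds thus changes, and the bonds to the methoxy group and the trimethylsilyl group stay as drawn. How high is the barrier to this ring opening?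

Each number in a solvent rests on single points at the gas-phase geometries, in electronic energy at B3LYP-D3(BJ)/def2-SVP, and is set against the gas phase; the barrier is counted from the minimum at the reactant end of the path; up to 0.5 kcal/mol counts as about the same. The calculation finds a barrier of 38.3 kcal/mol in the gas phase for this ring opening. In acetonitrile the conductor-like model lowers the barrier by 2.5 kcal/mol and SMD lowers it by 1.6 kcal/mol. In toluene the conductor-like model lowers the barrier by 1.3 kcal/mol and SMD lowers it by 0.4 kcal/mol: the second counts as about the same as in the gas phase. In the conductor-like model the barrier comes out 1.2 kcal/mol lower in acetonitrile than in toluene. The charges are IAO charges. The labelled atoms are the ring atoms of the drawn reactant, O4, C5, C6, C7, C8 and C9, where C5-C6 and C9-O4 break, C5-C8, C7-C9 and O4-C6 rise to double bonds, and C8-C7 drops to a single bond. The labelled atoms bear about as much charge, whatever its sign, at the transition state as at the reactant end of the path. Take 100 steps computed alike whose labelled atoms bear about as much charge, signs aside, at the transition state: acetonitrile in the conductor-like model lowers the barrier in 46 of them, leaves it about the same in 36 and raises it in 18; this step is among the 46 with the lower barrier; in SMD acetonitrile lowers this step's barrier.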